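`O=C1CC[N+:6](=[CH2:8])[N-:9]1.C[CH:1]=[CH2:3]>>C[C@@H:1]1[N:9]2C(=O)CC[N:6]2[CH2:8][CH2:3]1`

`O=C1CC[N+:6](=[CH2:8])[N-:9]1.C[Se][CH:1]=[CH2:3]>>C[Se][C@H:1]1[N:9]2C(=O)CC[N:6]2[CH2:8][CH2:3]1`

The two reactions drawn here belong to one class: read from left to right, each is a 1,3-dipolar cycloaddition of an azomethine imine to an alkene.

The methyl member and the methylseleno member start from one and the same dipole, a five-membered ring holding a carbonyl group and two adjacent nitrogen atoms. In that dipole, N6 carries a formal positive charge and a doubly bonded methylene end, C8, while N9, the ring nitrogen attached to the carbonyl carbon, carries a formal negative charge. The partner in each reaction is a terminal alkene whose methylene end is C3 and whose substituted carbon is C1. Two bonds form in each reaction: C8-C3 and N9-C1. As drawn, no bond breaks outright; C8-N6 drops to a single bond and C3-C1 drops to a single bond. The one group that is changed stands on C1: a methyl group in the methyl member, a methylseleno group, bound through selenium, in the methylseleno member. C1 is one of the atoms that gain a bond: the changed group sits directly on a reacting atom. Each product is a bicycle of two five-membered rings sharing a nitrogen-nitrogen bond, with a carbonyl group in one ring. In each, the member's group stands on the new ring, on the carbon bonded to N9.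

The numbers compared are barriers at B3LYP-D3(BJ)/def2-SVP in the gas phase; both members' barriers are counted from the separated molecules; both kinds of energy rest on the geometries computed at B3LYP-D3(BJ)/def2-SVP, and the harmonic frequencies are computed there too; two barriers that lie 1.0 kcal/mol or less apart count as too close to call; 298.15 K and 1 atm, ideal gas, are the conditions of the free energies; at the saddle point the two molecules move as one: of two molecules' translation and rotation only one molecule's is left, and the free energy counts that loss where the electronic energy does not. Each member's transition state is the endo one; the exo paths are not compared here. For the methyl member the barrier in electronic energy is 4.7 kcal/mol, for the methylseleno member it is 2.3 kcal/mol: the methylseleno member has the lower barrier, by 2.4 kcal/mol. In free energy the calculation gives 19.9 kcal/mol for the methyl member and 17.2 kcal/mol for the methylseleno member; the gap is 2.7 kcal/mol, and the lower barrier is the methylseleno member's. From electronic energy to free energy the methyl member's barrier moves by +15.2 kcal/mol and the methylseleno member's by +14.9 kcal/mol; the gap, the methylseleno member's barrier less the methyl member's, goes from -2.4 kcal/mol to -2.7 kcal/mol: a move of 0.3 kcal/mol. Across 94 counted pairs of 113 reactions in this class, a gap moves by 0.5 kcal/mol in the median where a barrier moves by 15.2 kcal/mol (sizes alone), and by 1.0 kcal/mol or less in eight pairs of ten; taken over the 63 pairs whose gap is called in electronic energy: the same order in free energy in 57, the other order in none, too close to call in 6; this pair is among those counted. Should a further pair of this class come up, the estimate of the gap in free energy is the gap in electronic energy, to within 1.0 kcal/mol in eight cases of ten; against a gap's 0.5 kcal/mol, a barrier's own median move is 15.2 kcal/mol: twice as much or more; how true the harmonic treatment is lies outside these numbers. Worked on this pair: a move of 0.3 kcal/mol, within the allowance of 1.0 kcal/mol; and the order stands: the lower barrier is the methylseleno member's in electronic energy and in free energy.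

How often such an estimate holds was counted on some computed cases of the class; for further cases it may hold less often.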